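Take nothing on trust, and start at the reactant end of the path, where every bond is still as drawn on the left: `Fc1ccc([C:4]#[N+:6][CH2-:2])cc1.COCC[C:3]#[CH:9]>>COCC[C:3]1=[CH:9][CH2:2][N:6]=[C:4]1c1ccc(F)cc1`.

The step drawn here, read from left to right, is a 1,3-dipolar cycloaddition of a nitrile ylide to an alkyne.

Read the structures with care. One partner, `[CH2-:2][N+:6]#[C:4]c1ccc(F)cc1`, has a fluorine-bearing benzene ring bonded to C4. C4 is triply bonded to N6, and N6 is bonded in turn to C2, a methylene end. The formal positive charge stands on N6 and the formal negative charge on C2. The other partner, `[CH:9]#[C:3]CCOC`, has C3 and C9 joined by a triple bond. C3 carries the methoxyethyl chain, and C9 is the terminal carbon with its hydrogen.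

The product as drawn, `COCC[C:3]1=[CH:9][CH2:2][N:6]=[C:4]1c1ccc(F)cc1`, holds a five-membered ring. One partner brings C4, N6 and C2 into that ring, and the other brings C3 and C9. The drawing ties C4 to C3, the carbon with the chain, and C2 to C9, the carbon with the hydrogen. Two new bonds form, C4-C3 and C2-C9. C3-C9 is a triple bond in the alkyne and a double bond in the ring as drawn, and C4-N6 likewise goes from a triple bond to a double bond.

A drawing gives connectivity alone. Lengths and energies have to come from the calculation, and a sceptic wants its terms stated. Energies are given in electronic energy at B3LYP-D3(BJ)/def2-SVP in the gas phase and a barrier is counted from the complex of the two partners, unless something else is named. In the same way, bond orders are Wiberg bond orders in the IAO basis.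

How far apart do C4 and C3, and C2 and C9, stand at the opening of the stretch? 1% into the stretch of the path in which the bonds change, the electronic energy at B3LYP-D3(BJ)/def2-SVP in the gas phase stands at 9.4 kcal/mol above the complex of the two partners; C4-C3 is 2.71 Å long (bond order 0.05), C2-C9 is 2.82 Å long (0.06).

Where does the transition state lie? The transition state is reached at 27% of the stretch of the path in which the bonds change.

How high is that saddle point? The calculation finds a barrier of 13.4 kcal/mol in electronic energy above the complex of the two partners at B3LYP-D3(BJ)/def2-SVP in the gas phase. Right beside it stands a barrier of 14.9 kcal/mol in electronic energy above the complex of the two partners at ωB97M-V/def2-TZVP//B3LYP-D3(BJ)/def2-SVP in the gas phase.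

And how far have the bond changes come at that saddle point? Judged by how far the bond changes have come at the transition state, 20% on average (under 40% early, over 60% late), the transition state is early; the per cent of the stretch says where it lies on the way, which is another measure. Along the path the bonds change in one stage.

What lengths and orders do C4-C3 and C2-C9 have on the far side of the saddle point? 96% into the stretch of the path in which the bonds change, the electronic energy at B3LYP-D3(BJ)/def2-SVP in the gas phase stands at 64.8 kcal/mol below the complex of the two partners; C4-C3 is 1.69 Å long (bond order 0.95), C2-C9 is 1.57 Å long (1.00).

From the point at 96% of that stretch the energy has 18.0 kcal/mol yet to fall to the minimum at the product end of the path.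

The step has a -82.8 kcal/mol reaction energy in electronic energy between the minima at the two ends of the path at B3LYP-D3(BJ)/def2-SVP in the gas phase.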